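What does the boron in this molecule do during the step below, and how high is the climb?

Let us start with the drawing, which holds the whole step: `Cl[B:5](Cl)[CH2:9]/[CH:6]=[CH:7]/c1ccoc1>>Cl[B:5](Cl)[C@H:7](c1ccoc1)[CH:6]=[CH2:9]`. On the left, B5 carries two chlorines and sits on the methylene carbon C9. C9 is joined to C6, C6 is double bonded to C7, and C7 carries the furan ring. On the right, B5 sits on C7, which keeps the furan ring, and C6 is double bonded to the terminal carbon C9. So B5-C7 forms and B5-C9 breaks, while C6-C7 drops to a single bond and C9-C6 rises to a double bond. The step drawn here, read from left to right, is a 1,3-borotropic shift of an allylboron compound.

Now take what a forecaster expected from the structures alone. The forecaster reasoned that boron would cross the allyl unit in one motion. Both bond changes should then advance side by side, with neither clearly in the lead. The forecaster expected a single smooth stage with one transition state and no intermediate. The forecaster argued that the product should be somewhat less stable than the reactant, because conjugation between the alkene and the furan ring would be lost. The forecaster concluded that the transition state would be central. The forecaster reasoned that the furan ring on C7 should stabilise the positive charge building there. It judged that the barrier would be a balance between that help and the lost conjugation.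

For everything that comes next, here the level is B3LYP-D3(BJ)/def2-SVP in the gas phase, energies are told in electronic energy and a barrier is measured from the minimum at the reactant end of the path, save where something else is named. The charges are IAO charges and the bond orders are of Wiberg's kind, in the IAO basis.

The atoms to watch are B5, C7 and C9. In the calculation, once 3% of the stretch of the path in which the bonds change lies behind, the electronic energy at B3LYP-D3(BJ)/def2-SVP in the gas phase has come to 9.8 kcal/mol above the minimum at the reactant end of the path; B5-C7 measures 2.59 Å (bond order 0.11), B5-C9 measures 1.57 Å (0.95).

Where does the transition state lie? The transition state comes at 60% of the stretch of the path in which the bonds change. The blind forecast that the transition state would be central holds: early or late is judged here by the bond orders: on average the two forming and breaking bonds have come 58% of their way at the transition state (early under 40%, late over 60%), which makes it central; the place on the way, in per cent of the stretch, is a second measure.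

And do the two bonds change together or one after the other? The blind forecast that the two bonds would change together along the path has the numbers leaning against it: they put B5-C7 ahead of B5-C9, though not by enough on every measure for a firm call. For each bond on its own, B5-C7 is half changed at 50% of the stretch of the path in which the bonds change, and B5-C9 is half changed at 61% of that stretch. On the form of the path, the blind forecast that the path would run in one stage holds: along the path the bonds change in one stage.

How high is the climb to that transition state? The calculation puts the climb at a 23.0 kcal/mol barrier in electronic energy above the minimum at the reactant end of the path at ωB97M-V/def2-TZVP//B3LYP-D3(BJ)/def2-SVP in the gas phase. On the path itself, the climb is a 26.7 kcal/mol barrier in electronic energy above the minimum at the reactant end of the path at B3LYP-D3(BJ)/def2-SVP in the gas phase. The blind forecast of 21.0 kcal/mol for the barrier in electronic energy above the minimum at the reactant end of the path at B3LYP-D3(BJ)/def2-SVP in the gas phase lies 5.7 kcal/mol under the calculated value.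

Back to B5-C7 and B5-C9: once 75% of the stretch of the path in which the bonds change lies behind, the electronic energy at B3LYP-D3(BJ)/def2-SVP in the gas phase has come to 23.6 kcal/mol above the minimum at the reactant end of the path; B5-C7 measures 1.63 Å (bond order 0.81), B5-C9 measures 2.17 Å (0.30). At 75% of that stretch the path is not yet at its end: the energy there lies 16.3 kcal/mol above the minimum at the product end of the path. For the whole step, the calculation gives a reaction energy that comes to 7.3 kcal/mol in electronic energy between the minima at the two ends of the path at B3LYP-D3(BJ)/def2-SVP in the gas phase.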